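How high is the barrier of this step, and which number should I quote for it?

Start with the drawing: `Br/[CH:9]=[CH:3]/[O:2][CH2:4][C:7]#[CH:1]>>Br[C@H:9]([CH:1]=[C:7]=[CH2:4])[CH:3]=[O:2]`. C9 carries the bromine and is double-bonded to C3. C3 carries O2, O2 is joined to the methylene carbon C4, and C4 is joined to C7 of the triple bond. The far end of that triple bond, C1, bears only a hydrogen.

Compare the two sides. C9-C1 forms and O2-C4 breaks. C3-O2 rises to a double bond, C9-C3 drops to a single bond, C4-C7 rises to a double bond, and C7-C1 goes from triple to double. At the transition state the reacting atoms form a ring of six atoms.

As drawn, from left to right, this step is a propargyl Claisen-type [3,3]-sigmatropic rearrangement to an allene.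

The forecaster reasoned that the new carbon-carbon bond and the carbonyl would only partly repay the loss of the carbon-oxygen bond at the transition state. It expected the bromine to leave the barrier close to the parent value. For the whole step the forecaster argued that trading a carbon-oxygen single bond and a carbon-carbon double bond for a carbonyl and a carbon-carbon single bond would be strongly favourable. It reasoned that the allene would be less stable than the alkyne and that bromine would prefer its vinylic position, which would hand part of the gain back.

Now we need a convention: barriers are counted from the reactant at its lowest located minimum; unless something else is named they are given in electronic energy, in the gas phase, at ωB97M-V/def2-TZVP//B3LYP-D3(BJ)/def2-SVP. The calculation gives a barrier of 30.5 kcal/mol in electronic energy above the reactant at its lowest located minimum at ωB97M-V/def2-TZVP//B3LYP-D3(BJ)/def2-SVP in the gas phase. The blind forecast of 31.0 kcal/mol for the barrier in electronic energy above the reactant at its lowest located minimum at ωB97M-V/def2-TZVP//B3LYP-D3(BJ)/def2-SVP in the gas phase came out 0.5 kcal/mol too high, which counts as a hit.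

Next, change the kind of energy. First comes a barrier of 28.5 kcal/mol in electronic energy with zero-point energy above the reactant at its lowest located minimum at ωB97M-V/def2-TZVP//B3LYP-D3(BJ)/def2-SVP in the gas phase. Then comes a barrier of 28.2 kcal/mol in enthalpy above the reactant at its lowest located minimum at ωB97M-V/def2-TZVP//B3LYP-D3(BJ)/def2-SVP in the gas phase.

The free energy of activation is the free-energy gap between the saddle point and the reactant, the quantity that enters the rate of a step. Its first form is a barrier of 29.2 kcal/mol in free energy (harmonic, 1 atm) above the reactant at its lowest located minimum at ωB97M-V/def2-TZVP//B3LYP-D3(BJ)/def2-SVP in the gas phase. A change of standard state brings a barrier of 29.2 kcal/mol in free energy (harmonic, 1 M) above the reactant at its lowest located minimum at ωB97M-V/def2-TZVP//B3LYP-D3(BJ)/def2-SVP in the gas phase. Treating the low modes separately brings a barrier of 28.9 kcal/mol in free energy (low modes after Grimme, 1 atm) above the reactant at its lowest located minimum at ωB97M-V/def2-TZVP//B3LYP-D3(BJ)/def2-SVP in the gas phase. The last form, and the one to carry forward here, is a barrier of 28.9 kcal/mol in free energy (low modes after Grimme, 1 M) above the reactant at its lowest located minimum at ωB97M-V/def2-TZVP//B3LYP-D3(BJ)/def2-SVP in the gas phase.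

Now keep the geometries and change the method. On the geometries optimised at B3LYP-D3(BJ)/def2-SVP, the saddle point's and those of the minima on both sides, the barrier in electronic energy above the reactant at its lowest located minimum in the gas phase comes to 26.0 kcal/mol at B3LYP-D3(BJ)/def2-SVP, 26.1 kcal/mol at B3LYP/6-31G(d), 24.5 kcal/mol at B3LYP-D3(BJ)/def2-TZVP, 31.4 kcal/mol at ωB97X-D/def2-TZVP and 30.5 kcal/mol at ωB97M-V/def2-TZVP. Take each against the geometry's own level. Here, going from B3LYP-D3(BJ)/def2-SVP to B3LYP/6-31G(d)//B3LYP-D3(BJ)/def2-SVP, in electronic energy in the gas phase, moves the barrier, counted from the reactant at its lowest located minimum, by 0.1 kcal/mol, which counts as about the same. Then, going from B3LYP-D3(BJ)/def2-SVP to B3LYP-D3(BJ)/def2-TZVP//B3LYP-D3(BJ)/def2-SVP, in electronic energy in the gas phase, lowers the barrier, counted from the reactant at its lowest located minimum, by 1.5 kcal/mol. And going from B3LYP-D3(BJ)/def2-SVP to ωB97X-D/def2-TZVP//B3LYP-D3(BJ)/def2-SVP, in electronic energy in the gas phase, raises the barrier, counted from the reactant at its lowest located minimum, by 5.4 kcal/mol.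

Solvent comes last, and going from the gas phase to the SMD (solvation model based on density) continuum model of acetonitrile at B3LYP-D3(BJ)/def2-SVP, in electronic energy, moves the barrier, counted from the reactant at its lowest located minimum, by 0.8 kcal/mol, which counts as about the same. Toluene has two entries: going from the gas phase to a conductor-like polarizable continuum model of toluene at B3LYP-D3(BJ)/def2-SVP, in electronic energy, moves the barrier, counted from the reactant at its lowest located minimum, by 0.6 kcal/mol, which counts as about the same, and going from the gas phase to the SMD (solvation model based on density) continuum model of toluene at B3LYP-D3(BJ)/def2-SVP, in electronic energy, moves the barrier, counted from the reactant at its lowest located minimum, by 0.0 kcal/mol, which counts as about the same.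

So where does the step lead? The calculation has a reaction energy in electronic energy between the minima at the two ends of the path at B3LYP-D3(BJ)/def2-SVP in the gas phase that comes to -26.8 kcal/mol. It also has a reaction energy in electronic energy between the minima at the two ends of the path at ωB97M-V/def2-TZVP//B3LYP-D3(BJ)/def2-SVP in the gas phase that comes to -24.6 kcal/mol. It further has a reaction energy in electronic energy between the separate, relaxed molecules of the two sides at ωB97M-V/def2-TZVP//B3LYP-D3(BJ)/def2-SVP in the gas phase that comes to -24.4 kcal/mol. The blind forecast of -14.0 kcal/mol for the reaction energy in electronic energy between the separate, relaxed molecules of the two sides at ωB97M-V/def2-TZVP//B3LYP-D3(BJ)/def2-SVP in the gas phase came out 10.4 kcal/mol too high.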